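Two bonds have to change in `c1cc(-c2ccoc2)c[c:7]([N+:5]#[C-:2])c1>>c1cc(-c2ccoc2)c[c:7]([C:2]#[N:5])c1`: C7-C2 forms and C7-N5 breaks. The step drawn here, read from left to right, is a rearrangement of an isocyanide to a nitrile.

What stands on the left of the arrow? It is the isocyanide `[C-:2]#[N+:5][c:7]1cccc(-c2ccoc2)c1`, whose benzene ring carries two groups. The isocyano group is attached to the ring carbon C7 through its nitrogen, N5, and its carbon, C2, is the terminal atom of the chain. As drawn, N5 has a formal positive charge and C2 a formal negative charge, and a triple bond joins the two atoms.

What stands on the right? It is the nitrile `[N:5]#[C:2][c:7]1cccc(-c2ccoc2)c1`. Here C7 bears a cyano group through its carbon, C2, and N5 is the terminal atom. Neither of these two atoms has a formal charge now, and a triple bond still joins them.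

What happens to the chain of atoms? On the left it runs C7, N5, C2; on the right it runs C7, C2, N5. C7 stays in the benzene ring throughout, and one bond forms and one breaks in the same step. No hydrogen moves.

What sits on or next to the reacting atoms? C7 has no hydrogen of its own: its three neighbours on the left are two ring carbons and N5. Each of those two ring carbons bears a hydrogen and no substituent. C2 and N5 carry no group at all beyond the atoms of the chain.

Where is the second group? It stands meta to C7, with one ring carbon between C7 and the carbon that bears it. This group is a furan, a ring of five atoms with one oxygen among them. A single bond links it to the benzene ring, through a furan carbon that is not bonded to the oxygen. The furan and the benzene ring are drawn alike on both sides of the arrow.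

How far a bond has come means the share that it has made of its change in Wiberg bond order between the path's two ends; energies are electronic, at B3LYP-D3(BJ)/def2-SVP, in the gas phase, counted from the minimum at the reactant end of the path. This step's barrier is 42.2 kcal/mol and its reaction energy -19.2 kcal/mol. The saddle point has C7-C2 at 1.64 Å (bond order 0.68) and C7-N5 at 1.79 Å (bond order 0.45). At the saddle point the two forming and breaking bonds have come 61% of their way on the mean; its class, 195 steps computed alike, has a median of 61%, with eight of ten from 53% to 62%: this step lies at that median. Beside two other classes computed alike, from the most downhill on, each with its median reaction energy and the median of how far the bonds have come at its saddle points: 273 steps of the kind a 1,3-dipolar cycloaddition of a nitrile imine to an alkene: -56.0 kcal/mol, 23%; this step's own class, 195 steps: -19.3 kcal/mol, 61%; 210 steps of the kind an electrocyclic ring opening of a cyclobutene: -9.5 kcal/mol, 45%. On a next step of this step's class allow for 8 points to either side of the class's median: eight of ten or more of its steps lie within that.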